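How does the chain of three nitrogens on this ring turn into a second ring, and what does the path between the two structures look like?

Good question, and we can take it slowly. Start with the bonds, reading them off the reaction as drawn: `CC(=O)c1cc[c:9]([N:7]=[N+:6]=[N-:4])[n:5]c1>>CC(=O)c1cc[c:9]2[n:7][n:6][n:4][n:5]2c1`. N5-N4 forms, and it is the one new bond in the drawing; no bond is marked as breaking. N5 is the nitrogen of the six-membered ring, and it stands right next to C9. C9 carries the chain, and the chain runs N7, N6, N4, with N4 at its free end. As drawn, C9 and N7 share a single bond, while N7 and N6 share a double bond, and so do N6 and N4. In the reactant N6 carries a formal plus charge and N4 a formal minus charge; the product is drawn with no formal charges. Walk round the new ring and you pass C9, N7, N6, N4 and N5, then return to C9. The acetyl group stands on a ring carbon outside that new ring, and none of its bonds are on the list of those that change.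

As drawn, from left to right, this step is an azide-tetrazole ring closure.

The bond orders are of Wiberg's kind, in the IAO basis. Counted that way, C9-N7 and N6-N4 belong to the change besides N5-N4. In the product's Kekulé form C9-N7 becomes double and N7-N6 single, while N6-N4 stays double, so the change in N6-N4 is one of computed order.

Three things stay open, and I will put them as questions. How high is the barrier between the two ends of the path? Where along the stretch in which the bonds change does the transition state lie? And in how many stages do the bonds change? To answer them we walk the path from the reactant end to the product end, keeping our eyes on the gap between N5 and N4. That pair is joined by the new bond.

One convention comes in here: what follows is electronic energy at B3LYP-D3(BJ)/def2-SVP in the gas phase wherever nothing else is named, with each barrier counted from the minimum at the reactant end of the path.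

Take a point on the climb and look at that gap. 24% into the stretch of the path in which the bonds change, the electronic energy at B3LYP-D3(BJ)/def2-SVP in the gas phase stands at 18.7 kcal/mol above the minimum at the reactant end of the path; N5-N4 is 2.22 Å long (bond order 0.22).

Next, look for the top of the climb. The transition state comes at 48% of the stretch of the path in which the bonds change. Judged by how far the bond changes have come, the transition state is early. The climb to that saddle point comes out as a barrier of 20.7 kcal/mol in electronic energy above the minimum at the reactant end of the path at B3LYP-D3(BJ)/def2-SVP in the gas phase. Right beside it stands a barrier of 20.3 kcal/mol in electronic energy above the minimum at the reactant end of the path at ωB97M-V/def2-TZVP//B3LYP-D3(BJ)/def2-SVP in the gas phase.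

Now take the new bond on its own terms: at which place on the stretch has its change got midway? N5-N4 reaches half of its change at 60% of the stretch of the path in which the bonds change. And the question of stages? Along the path the bonds change in one stage.

Return to the gap between N5 and N4 once more, now on the far side of the top. 96% into the stretch of the path in which the bonds change, the electronic energy at B3LYP-D3(BJ)/def2-SVP in the gas phase stands at 7.6 kcal/mol above the minimum at the reactant end of the path; N5-N4 is 1.46 Å long (bond order 1.07). The point at 96% of that stretch is not the path's end: its energy stands 5.2 kcal/mol above the minimum at the product end of the path. The calculation finds a reaction energy in electronic energy between the minima at the two ends of the path at B3LYP-D3(BJ)/def2-SVP in the gas phase that comes to 2.4 kcal/mol. B3LYP-D3(BJ)/def2-SVP puts this step's reaction energy too high: on the same geometries ωB97M-V/def2-TZVP gives -3.4 kcal/mol. In electronic energy the step is therefore downhill, not uphill.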